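What can be trusted before any calculation is the drawing: `c1cncc([N+:1]#[C-:4])c1.C[c:10]1[n:7][n:5][c:8](C)[n:3][n:9]1>>C[C@@:10]12/[C:4](=[N:1]\c3cccnc3)[C@@:8](C)([N:5]=[N:7]1)[N:3]=[N:9]2`. C4 is the terminal carbon of the isocyanide, bonded to N1 alone, and N1 bears the pyridine ring. Partner A is `[C-:4]#[N+:1]c1cccnc1`, which bears N1 and C4, and partner B is `C[c:10]1[n:7][n:5][c:8](C)[n:3][n:9]1`, which bears N3, N5, N7, C8, N9 and C10. C10 and C8 are the two ring carbons of partner B, and each bears a methyl group. Each of them is flanked by two ring nitrogens: N7 and N9 on C10, N3 and N5 on C8.

The step drawn here, read from left to right, is a [4+1] cycloaddition of an isocyanide to a 1,2,4,5-tetrazine.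

Two bonds form, C4-C10 and C4-C8, and both end on C4. The product drawing also shows N5-N7 and N9-N3 as double bonds, while C10-N9, C10-N7, N3-C8 and C8-N5 drop to single bonds. C4-N1 is drawn as a double bond there. Three things need to be known. Does either new bond run ahead of the other? Which partner gives electrons? What does the whole change cost?

Start with the geometry. The saddle point has a single imaginary frequency of 326i cm-1, with C4-C10 at 2.06 Å and C4-C8 at 2.05 Å at the transition state. Distances alone say little about progress, and for that a bond-order measure is needed: bond orders are Wiberg bond orders in the IAO basis and charges are IAO charges, at B3LYP-D3(BJ)/def2-SVP. On this measure, C4-C10 has made 42% of its change in bond order at the transition state, and C4-C8 has made 43% of its change in bond order. C4-C8 and C4-C10 are about equally far along at the transition state. Where on the path does this structure lie? The saddle point is central. The nitrogen pairs of the ring deserve a check too, and the optimised structure has N9-N3 with a bond order of 1.61 at the transition state and N5-N7 with a bond order of 1.60.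

Now the direction of electron flow. The frontier orbitals offer one answer: the gap from the HOMO of partner A to the LUMO of partner B at B3LYP-D3(BJ)/def2-SVP, 4.8 eV, is larger than the gap from the HOMO of partner B to the LUMO of partner A at B3LYP-D3(BJ)/def2-SVP, 4.4 eV. The charges offer another, and C4 carries -0.09 e on C4 at the reactant end of the path and 0.08 e on C4 at the transition state.

How high is the barrier? Energies are given in enthalpy at ωB97X-D/def2-SVP//B3LYP-D3(BJ)/def2-SVP in the gas phase, unless something else is named, and a barrier is counted from the separated molecules. The calculation gives a 16.9 kcal/mol barrier in enthalpy above the separated molecules at ωB97X-D/def2-SVP//B3LYP-D3(BJ)/def2-SVP in the gas phase. Which partner pays for the shape it must take? Split by partner, the 0.0 kcal/mol of electronic energy to distort partner A, the 30.6 kcal/mol of electronic energy to distort partner B and the electronic interaction energy of -16.6 kcal/mol between them add up to the barrier of 14.0 kcal/mol in electronic energy above the separated molecules at B3LYP-D3(BJ)/def2-SVP in the gas phase.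

And where does the step end? The path closes with a reaction energy in enthalpy between the separate, relaxed molecules of the two sides at ωB97X-D/def2-SVP//B3LYP-D3(BJ)/def2-SVP in the gas phase that comes to -9.8 kcal/mol.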